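`C[C@@:4]12[CH:11]=[CH:7][C@@H:8]([O:9][C:3]1=O)[CH:10]=[C:2]2C(F)(F)F>>C[c:4]1[cH:11][cH:7][cH:8][cH:10][c:2]1C(F)(F)F.O=[C:3]=[O:9]`

`O=[C:3]1[O:9][C@@H:8]2[CH:7]=[CH:11][C@@:4]1(C(F)(F)F)[C:2](C(F)(F)F)=[CH:10]2>>O=[C:3]=[O:9].FC(F)(F)[c:4]1[cH:11][cH:7][cH:8][cH:10][c:2]1C(F)(F)F`

One class holds both reactions shown: taken from left to right as drawn, either one is a retro-Diels-Alder loss of carbon dioxide from the bicyclic adduct of a 2-pyrone and an alkyne.

In both reactions the same labelled atoms take part in the same changes, and the two drawings share their labels. On the left-hand side stands one molecule: a six-membered carbon ring of C4, C11, C7, C8, C10 and C2, bridged from C4 to C8 by a lactone link through the carbonyl carbon C3 and the ring oxygen O9. On the right-hand side stand two molecules: carbon dioxide, made up of C3, O9 and the carbonyl oxygen, and a benzene ring made up of the six ring carbons. Two bonds are gone: C4-C3 and C8-O9. No pair of atoms that was apart on the left is joined on the right. O9-C3 rises to a double bond. C11-C7 and C2-C10 are the drawn double bonds of the left-hand ring, and on the right they are bonds of the benzene ring, where C4-C11, C4-C2, C7-C8 and C8-C10 gain double-bond character. The one group changed is the group on C4: a methyl group in the methyl member, a trifluoromethyl group in the trifluoromethyl member. On the left-hand side it sits on an atom whose bond breaks, and C8 lies across the ring from it. On the right-hand side it sits on the benzene carbon C4, next to C2, which bears a trifluoromethyl group in both members.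

In the solvent model no structure is relaxed again: reactants and products stand as optimised in the gas phase; either member's reaction energy is a difference between the separate, relaxed molecules of the two sides: right-hand side less left-hand side; neither the kind of energy nor the level changes: each number is an electronic reaction energy at B3LYP-D3(BJ)/def2-SVP; which member has the lower, that is the more negative, reaction energy is said only for differences above 1.0 kcal/mol.

The reaction energies in the gas phase are -48.6 kcal/mol (the methyl member) and -50.4 kcal/mol (the trifluoromethyl member), so that the trifluoromethyl member lies 1.8 kcal/mol lower.

In a conductor-like polarizable continuum model of toluene, -47.0 kcal/mol is computed as the reaction energy of the methyl member, -48.9 kcal/mol as that of the trifluoromethyl member, so that the trifluoromethyl member lies 1.9 kcal/mol lower.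

The difference, the trifluoromethyl member's reaction energy less the methyl member's, is itself a reaction energy: that of a formal exchange, the trifluoromethyl member's reaction run forwards and the methyl member's run backwards.

The step from the gas phase to the conductor-like model of toluene changes the reaction energy of the methyl member by +1.6 kcal/mol and that of the trifluoromethyl member by +1.5 kcal/mol; the difference reads -1.8 kcal/mol in the gas phase and -1.9 kcal/mol in the conductor-like model of toluene and so changes by 0.1 kcal/mol.

For this class the count runs over 326 pairs, which draw on 245 reactions: a pair's difference changes by a median of 0.1 kcal/mol, against 1.6 kcal/mol for a reaction energy alone, both as sizes; in eight pairs out of ten the change is 0.3 kcal/mol or less; a lower member can be named in the gas phase in 247 pairs: in the conductor-like model of toluene the same member is lower in 239, the other in none, and the call is too close in 8; this pair is part of that count.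

On a further pair from this class, the difference in the gas phase is kept as the estimate in the conductor-like model of toluene, with 0.3 kcal/mol either way covering eight cases out of ten; the lower member stays the lower in 239 of 247 pairs that can be ranked; the 0.1 kcal/mol of a difference compares with 1.6 kcal/mol for a reaction energy on its own: at least double; the counts compare one setting with the other and give no verdict on the continuum model.

Held against that rule, this pair's difference changes by 0.1 kcal/mol, within the rule's 0.3 kcal/mol; the ranking is the same both times: the trifluoromethyl member lies lower in the gas phase and in the conductor-like model of toluene.

How often such an estimate holds was counted on some computed cases of the class; for further cases it may hold less often.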